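`C1CC1[NH2+:8][BH3-:4].C/[N:1]=[CH:2]/CC(F)(F)F`

Bonds H8-N1 and H4-C2 have to be made, and bonds H8-N8 and B4-H4 have to be broken, in `C1CC1[NH2+:8][BH3-:4].C/[N:1]=[CH:2]/CC(F)(F)F>>C1CC1[NH:8][BH2:4].C[NH:1][CH2:2]CC(F)(F)F`. The step drawn here, read from left to right, is a transfer of two hydrogens from an amine borane to an imine.

What is the amine borane here? It is `[BH3-:4][NH2+:8]C1CC1`. Nitrogen N8 carries a cyclopropyl ring of three carbons, bound through one ring carbon, and two hydrogens, one of them H8. Boron B4 is bound to N8 and carries three hydrogens, one of them H4. As drawn, N8 has a formal positive charge and B4 a formal negative charge.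

What is the imine? It is `C/[N:1]=[CH:2]/CC(F)(F)F`. N1 carries a methyl group and is joined to C2 by a double bond. C2 carries one hydrogen and a methylene group, and that methylene group bears the trifluoromethyl group.

Which hydrogen goes where? H8 leaves N8 for N1, and H4 leaves B4 for C2. C2-N1 drops to a single bond.

What is new in the products, `[BH2:4][NH:8]C1CC1` and `C[NH:1][CH2:2]CC(F)(F)F`? In the amine, N1 now bears the methyl group, C2 and the former H8, and C2 bears two hydrogens and its methylene group. In the boron product, N8 bears one hydrogen, B4 bears two, and neither atom has a formal charge.

Both barriers count from the separated molecules, at B3LYP-D3(BJ)/def2-SVP, with geometries and harmonic frequencies of that level, as ideal gases at 298.15 K and 1 atm each; in this class two molecules meet at the saddle point. A free energy of activation holds more than the electronic barrier: the changes in zero-point energy and thermal enthalpy, and the entropy change times minus the temperature. This step's barrier goes from 5.1 kcal/mol in electronic energy to 16.3 kcal/mol in free energy: by +11.2 kcal/mol. At the saddle point the two partners travel and tumble as one body; the free motion that is lost shows in the entropy term, +13.5 kcal/mol by itself. In the 122 steps counted for this class the median correction is +10.4 kcal/mol, four in five from +9.2 kcal/mol to +11.7 kcal/mol; this step's correction lies inside that range. The rule to carry over: electronic barrier plus 10.4 kcal/mol gives the barrier in free energy, within 1.3 kcal/mol for at least four in five counted steps. This step's own sum, 15.5 kcal/mol, misses the computed 16.3 kcal/mol by 0.8 kcal/mol: inside the margin. B3LYP-D3(BJ)/def2-SVP puts this step's electronic barrier too low: on the same geometries ωB97M-V/def2-TZVP gives 13.7 kcal/mol.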